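Here is the drawing I start from: `O=[C:9]1[CH2:3][CH:1]=[C:4]1c1ccoc1>>O=[C:9]=[C:4](c1ccoc1)[CH:1]=[CH2:3]`. On the left sits a four-membered ring with a ketone in it and one carbon-carbon double bond. C9 is the carbonyl carbon. Its two neighbours in the ring are C3, a methylene carbon, and C4, which carries the furan ring through the furan's third position. C1 is the remaining ring carbon: it has one hydrogen, a double bond to C4 and a single bond to C3. So the furan sits on one end of the ring double bond, right next to the carbonyl, and C1 and C3 carry only hydrogens besides their ring bonds.

On the right the ring is gone. C9 keeps its oxygen and now has a double bond on each side, and that makes the end of the molecule a ketene. C4 is the other ketene carbon. It keeps the furan and now also carries a vinyl group, made of C1 and C3, with C3 as the methylene end. The four carbons of the old ring now form an open chain that runs C9, C4, C1, C3.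

Nothing joins and nothing leaves: one molecule goes in and one comes out, with the same atoms. Walking round the old ring gives the bookkeeping. C9-C3 breaks, and it is the one bond on the drawing that does. C9-C4 rises to a double bond. C1-C3 rises to a double bond. C4-C1 drops to a single bond. The furan ring and the oxygen stay where they are, outside all of this.

How high is the pass between these two structures?

No structure was relaxed in a solvent: each number there rests on single points at the gas-phase geometries and is set against the gas phase; energies are electronic, at B3LYP-D3(BJ)/def2-SVP, the barrier counted from the minimum at the reactant end of the path; 0.5 kcal/mol or less counts as about the same. For this ring opening the calculation finds a barrier of 26.6 kcal/mol in the gas phase. With the conductor-like model, acetonitrile raises the barrier by 1.1 kcal/mol; toluene raises it by 0.6 kcal/mol. With SMD, acetonitrile raises the barrier by 1.8 kcal/mol; toluene raises it by 1.5 kcal/mol. The two continuum models part most for toluene: SMD gives a barrier 0.9 kcal/mol higher than the conductor-like model. Charges are IAO charges. The labelled atoms are C9, C3, C1 and C4, the carbons of the ring as drawn: C9-C3 breaks, C9-C4 rises to a double bond, C1-C3 rises to a double bond, and C4-C1 drops to a single bond. The labelled atoms bear about as much charge, whatever its sign, at the transition state as at the reactant end of the path. Take 100 steps computed alike whose labelled atoms bear about as much charge, signs aside, at the transition state: acetonitrile in the conductor-like model lowers the barrier in 51 of them, leaves it about the same in 33 and raises it in 16; this step is among the 16 with the higher barrier; in SMD acetonitrile raises this step's barrier.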